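I start with the rings. A benzene ring is joined by a single bond to a pyridine ring. That pyridine ring shares an edge with a five-membered ring holding a nitrogen with its hydrogen. From that five-membered ring, a single bond leads to a six-membered ring with one double bond and one nitrogen. That nitrogen carries a cyclohexane ring, and the cyclohexane ring carries an acetic acid arm at its far end.

`C[O:1][c:2]1ccc(F)[cH:9][c:8]1-[c:4]1[c:7]2[cH:5]c(C3=CCN([C@H]4CC[C@@H](CC(=O)O)CC4)CC3)[nH]c2nc[c:10]1[F:3]`

Start and end share this drawing. The link that moves is C4-C8, the single bond between the benzene ring and the pyridine ring. The tail with its cyclohexane ring sits far from that link, and I leave it aside. No bond forms or breaks: this is a rotation about the bond between two aromatic rings, by way of the flat form.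

Now I walk round both rings, atom by atom. Next to the axis, C2 bears a methoxy group, C9 bears a hydrogen, C7 belongs to a fused ring and C10 bears a fluorine. The labels help me. O1 and H9 sit on the benzene side. F3 and H5 sit on the other side, with H5 on the ring carbon bonded to C7. A further fluorine sits on the benzene ring, on the carbon bonded to C9.

Which atoms pass which as the rings come into line? How far does the twist travel? What happens to the axis and the angle beside it? Which contacts tighten? How tall is the barrier, and do the ends differ?

Now the shape at the three points. At the saddle point C7 faces C9 and C10 faces C2. The other way through the plane, with C7 facing C2, was not computed. Before the turn the twist about C4-C8 is about 60°, at the saddle point 2°, after the turn about 60°. The torsion angle C7-C4-C8-C2 measures -178° at the saddle point. C4-C8 is 1.48 Å before the turn, 1.51 Å at the saddle point and 1.48 Å after the turn. Before the turn the angle C10-C4-C8 is 123°, at the saddle point 127°, after the turn 123°. H5···H9 closes to 1.71 Å at the saddle point. F3···O1 closes to 2.36 Å at the saddle point.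

Now the energies. The medium is the gas phase, the energy electronic, the zero the starting minimum. Behind the numbers is a neural network potential, OrbMol v2, built to match ωB97M-V/def2-TZVPD; only one starting conformer was followed. The two minima lie 0.0 kcal/mol apart, too little to call one the lower. The path runs through a saddle point 19.3 kcal/mol above the start.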